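`O=[C:3]=[CH:2]Cl.C1[CH:5]=[CH:6]1>>O=[C:3]1[C@@H:2](Cl)[C@@H:6]2C[C@H:5]12`

`CS[CH:2]=[C:3]=O.C1[CH:5]=[CH:6]1>>CS[C@@H:2]1[C:3](=O)[C@H:5]2C[C@@H:6]12`

Taken from left to right as drawn, the one reaction is a [2+2] cycloaddition of a ketene with an alkene to a cyclobutanone and so is the other.

One change separates the two: C2 carries a chlorine atom in the chloro member and a methylthio group, bound through sulfur, in the methylthio member. The left-hand side of each reaction holds two molecules, the substituted ketene and cyclopropene. The right-hand side holds one molecule, a cyclobutanone fused to a cyclopropane. In both members the right-hand side has two bonds that the left-hand side lacks: C2-C6 and C3-C5 are new, and they close a ring running through C2, C3, C5 and C6. No pair of atoms bonded on the left-hand side is separated on the right. C2-C3 drops to a single bond, and C5-C6 drops to a single bond. On each side the changed group sits directly on C2, an atom whose bonds change.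

The structures of reactants and products were optimised once, in the gas phase, and both media use them; a reaction energy is, for both members, the difference between the separate, relaxed molecules of the two sides, left-hand side subtracted from right-hand side; two reaction energies within 1.0 kcal/mol of each other are too close to call; otherwise the more negative one is named as the lower; what is compared throughout is the electronic reaction energy at B3LYP-D3(BJ)/def2-SVP.

The chloro member's reaction energy in the gas phase amounts to -60.0 kcal/mol, the methylthio member's to -53.4 kcal/mol: the chloro member is lower in reaction energy by 6.6 kcal/mol.

In a conductor-like polarizable continuum model of acetonitrile, -62.3 kcal/mol is computed as the reaction energy of the chloro member, -54.9 kcal/mol as that of the methylthio member; the two differ by 7.4 kcal/mol, with the chloro member the lower.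

Subtracting the chloro member's reaction energy from the methylthio member's gives the energy of a formal exchange: the methylthio member's reaction forwards, the chloro member's backwards.

On going from the gas phase to the conductor-like model of acetonitrile the reaction energy of the chloro member shifts by -2.3 kcal/mol, the one of the methylthio member by -1.5 kcal/mol; with its sign, the difference is +6.6 kcal/mol before and +7.4 kcal/mol after the change, 0.8 kcal/mol apart.

In this class, where 45 pairs of 58 reactions are counted, by size, reaction energies shift by 1.5 kcal/mol in the median and differences change by 0.5 kcal/mol; eight in ten differences change by no more than 0.8 kcal/mol; 39 pairs can be ranked in the gas phase, and in the conductor-like model of acetonitrile the ranking is unchanged in 39, reversed in none and lost, as too close, in none; this pair was itself counted.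

For a pair of the class that was not counted, the difference in the gas phase is kept as the estimate in the conductor-like model of acetonitrile, with 0.8 kcal/mol either way covering eight cases out of ten; the ranking is kept in 39 of 39 ranked pairs; single reaction energies are shifted at least twice as much, 1.5 kcal/mol against 0.5 kcal/mol in the median; whether the continuum model is right in itself, these counts do not say.

In this pair the difference changes by 0.8 kcal/mol, within the rule's 0.8 kcal/mol; in the gas phase as in the conductor-like model of acetonitrile, the lower reaction energy belongs to the chloro member.

How often such an estimate holds was counted on some computed cases of the class; for further cases it may hold less often.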